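Question: for the ring closure of `C/[C:6](N)=[CH:8]/[N:5]=[C:9](\C)O` to `CC1(N)C=NC1(C)O`, how high is the barrier, and how does that number move when the level of theory is changed on the same set of optimised structures?

Answer. One new bond is needed: C9-C6 forms, joining the two ends of the four-atom chain C6, C8, N5, C9. Written with labels, the step is `C/[C:6](N)=[CH:8]/[N:5]=[C:9](\C)O>>C[C:6]1(N)[CH:8]=[N:5][C:9]1(C)O`. In the open chain C6 carries a methyl and an amino group and is drawn with a double bond to C8. At the other end, C9 carries a methyl and a hydroxyl group and is drawn with a double bond to N5. In the product the double bond has moved to the middle of the chain. C6-C8 drops to a single bond. C8-N5 rises to a double bond. C9-N5 drops to a single bond. Nothing is cleaved, and the substituents stay where they are. At the saddle point the reacting atoms form a ring of four atoms.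

Two things are open. How high is the climb to this saddle point, and where does the product lie against the open chain? Which way, and by how much, does each other level shift the barrier?

A convention comes before any number: energies are given in electronic energy at B3LYP-D3(BJ)/def2-SVP in the gas phase, unless something else is named, and a barrier is counted from the minimum at the reactant end of the path. The saddle point and the minima on both sides were optimised there, and every other level is a single point on those structures.

At the level of the optimisation the calculation gives a barrier of 52.3 kcal/mol in electronic energy above the minimum at the reactant end of the path at B3LYP-D3(BJ)/def2-SVP in the gas phase. For the energy of the four-membered ring product against the open chain it gives a reaction energy of 24.3 kcal/mol in electronic energy between the minima at the two ends of the path at B3LYP-D3(BJ)/def2-SVP in the gas phase.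

Now the other levels, one functional at a time. The same functional with the dispersion term left out gives a barrier of 52.9 kcal/mol in electronic energy above the minimum at the reactant end of the path at B3LYP/def2-SVP//B3LYP-D3(BJ)/def2-SVP in the gas phase. In the comparison, going from B3LYP-D3(BJ)/def2-SVP to B3LYP/def2-SVP//B3LYP-D3(BJ)/def2-SVP, in electronic energy in the gas phase, moves the barrier, counted from the minimum at the reactant end of the path, by 0.6 kcal/mol, which counts as about the same. The reaction energy is then a reaction energy of 25.2 kcal/mol in electronic energy between the minima at the two ends of the path at B3LYP/def2-SVP//B3LYP-D3(BJ)/def2-SVP in the gas phase.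

The next functional comes with the triple-zeta basis set, and the calculation gives a barrier of 53.6 kcal/mol in electronic energy above the minimum at the reactant end of the path at M06-2X/def2-TZVP//B3LYP-D3(BJ)/def2-SVP in the gas phase. As for the shift, going from B3LYP-D3(BJ)/def2-SVP to M06-2X/def2-TZVP//B3LYP-D3(BJ)/def2-SVP, in electronic energy in the gas phase, raises the barrier, counted from the minimum at the reactant end of the path, by 1.3 kcal/mol. It goes with a reaction energy of 22.3 kcal/mol in electronic energy between the minima at the two ends of the path at M06-2X/def2-TZVP//B3LYP-D3(BJ)/def2-SVP in the gas phase.

The third functional, in the same triple-zeta basis set, gives a barrier of 51.1 kcal/mol in electronic energy above the minimum at the reactant end of the path at ωB97M-V/def2-TZVP//B3LYP-D3(BJ)/def2-SVP in the gas phase. It goes with a reaction energy of 18.9 kcal/mol in electronic energy between the minima at the two ends of the path at ωB97M-V/def2-TZVP//B3LYP-D3(BJ)/def2-SVP in the gas phase. As for the shift, going from B3LYP-D3(BJ)/def2-SVP to ωB97M-V/def2-TZVP//B3LYP-D3(BJ)/def2-SVP, in electronic energy in the gas phase, lowers the barrier, counted from the minimum at the reactant end of the path, by 1.1 kcal/mol.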